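`CC(C)/[CH:3]=[S+:5]/[O-:8].C[C:1](C(F)F)=[CH2:6]`

C3 carries an isopropyl group and one hydrogen, and it stands doubly bonded to S5, which bears O8 with its formal negative charge. On the other partner, C1 carries a methyl group and a difluoromethyl group, and C6 is a methylene end joined to C1 by a double bond.

What do these two molecules do to each other? The reaction as drawn is `CC(C)/[CH:3]=[S+:5]/[O-:8].C[C:1](C(F)F)=[CH2:6]>>CC(C)[C@@H:3]1[S:5][O:8][C@:1](C)(C(F)F)[CH2:6]1`.

The step drawn here, read from left to right, is a 1,3-dipolar cycloaddition of a sulfine (a thiocarbonyl oxide) to an alkene.

C3-C6 forms and O8-C1 forms, and a ring of five atoms closes through C3, S5, O8, C1 and C6. C3-S5 drops to a single bond, and so does C6-C1.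

How hard should this be? The forecaster reasoned that the difluoromethyl group would leave the alkene somewhat electron-poor. That should help the sulfine carbon C3 engage C6. The forecaster judged the sulfine a moderately stabilised dipole. It also expected the isopropyl group on C3 and the two groups on C1 to stand in the way of the approach.

And how much energy should the step release? The forecaster reasoned that two pi bonds would be traded for two sigma bonds. It expected the dipole to lose its charge separation as well. Ring closure, lost delocalisation in the sulfine and compression at C1 should temper that release.

How high is the barrier, then? For its height, what follows is electronic energy at ωB97M-V/def2-TZVP on geometries from B3LYP-D3(BJ)/def2-SVP in the gas phase wherever nothing else is named, with each barrier counted from the separated molecules. The saddle point carries a barrier in electronic energy above the separated molecules at ωB97M-V/def2-TZVP//B3LYP-D3(BJ)/def2-SVP in the gas phase that comes to 16.9 kcal/mol.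

The blind forecast of 20.5 kcal/mol for the barrier in electronic energy above the separated molecules at ωB97M-V/def2-TZVP//B3LYP-D3(BJ)/def2-SVP in the gas phase lies 3.6 kcal/mol over the calculated value.

Which energy is meant by that figure? Zero-point energy is the vibrational energy that a molecule keeps even at absolute zero. With it, the saddle point carries a barrier in electronic energy with zero-point energy above the separated molecules at ωB97M-V/def2-TZVP//B3LYP-D3(BJ)/def2-SVP in the gas phase that comes to 18.2 kcal/mol. Enthalpy brings a barrier in enthalpy above the separated molecules at ωB97M-V/def2-TZVP//B3LYP-D3(BJ)/def2-SVP in the gas phase that comes to 17.7 kcal/mol. Free energy brings a barrier in free energy (harmonic, 1 atm) above the separated molecules at ωB97M-V/def2-TZVP//B3LYP-D3(BJ)/def2-SVP in the gas phase that comes to 31.5 kcal/mol. With the low modes treated apart, the saddle point has a barrier in free energy (low modes after Grimme, 1 atm) above the separated molecules at ωB97M-V/def2-TZVP//B3LYP-D3(BJ)/def2-SVP in the gas phase that comes to 32.1 kcal/mol. The other standard state yields a barrier in free energy (harmonic, 1 M) above the separated molecules at ωB97M-V/def2-TZVP//B3LYP-D3(BJ)/def2-SVP in the gas phase that comes to 29.6 kcal/mol. Its counterpart for the low modes is a barrier in free energy (low modes after Grimme, 1 M) above the separated molecules at ωB97M-V/def2-TZVP//B3LYP-D3(BJ)/def2-SVP in the gas phase that comes to 30.2 kcal/mol.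

What does the choice of method do? Keeping the structures of the saddle point and of the minima on both sides as B3LYP-D3(BJ)/def2-SVP gave them, the barrier in electronic energy above the separated molecules in the gas phase is 5.2 kcal/mol at B3LYP-D3(BJ)/def2-SVP, 15.0 kcal/mol at B3LYP-D3(BJ)/def2-TZVP, 10.3 kcal/mol at M06-2X/6-311+G(d,p), 8.0 kcal/mol at M06-2X/6-31G(d) and 16.9 kcal/mol at ωB97M-V/def2-TZVP. Set against the level of the geometry, in electronic energy in the gas phase, the change from B3LYP-D3(BJ)/def2-SVP to B3LYP-D3(BJ)/def2-TZVP//B3LYP-D3(BJ)/def2-SVP raises the barrier, counted from the separated molecules, by 9.8 kcal/mol. For the first of the other two, in electronic energy in the gas phase, the change from B3LYP-D3(BJ)/def2-SVP to M06-2X/6-311+G(d,p)//B3LYP-D3(BJ)/def2-SVP raises the barrier, counted from the separated molecules, by 5.0 kcal/mol. For the second, in electronic energy in the gas phase, the change from B3LYP-D3(BJ)/def2-SVP to M06-2X/6-31G(d)//B3LYP-D3(BJ)/def2-SVP raises the barrier, counted from the separated molecules, by 2.7 kcal/mol.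

What does a surrounding medium do? Continuum solvent enters last, with two models for each of two solvents. For the first solvent, going from the gas phase to a conductor-like polarizable continuum model of toluene at B3LYP-D3(BJ)/def2-SVP, in electronic energy, raises the barrier, counted from the separated molecules, by 1.4 kcal/mol, and going from the gas phase to the SMD (solvation model based on density) continuum model of toluene at B3LYP-D3(BJ)/def2-SVP, in electronic energy, raises the barrier, counted from the separated molecules, by 1.6 kcal/mol. For the second, going from the gas phase to a conductor-like polarizable continuum model of acetonitrile at B3LYP-D3(BJ)/def2-SVP, in electronic energy, raises the barrier, counted from the separated molecules, by 2.5 kcal/mol, and going from the gas phase to the SMD (solvation model based on density) continuum model of acetonitrile at B3LYP-D3(BJ)/def2-SVP, in electronic energy, raises the barrier, counted from the separated molecules, by 2.1 kcal/mol.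

Where does the step lead? The path has a -31.8 kcal/mol reaction energy in electronic energy between the minima at the two ends of the path at ωB97M-V/def2-TZVP//B3LYP-D3(BJ)/def2-SVP in the gas phase. The same path also has a -37.6 kcal/mol reaction energy in electronic energy between the minima at the two ends of the path at B3LYP-D3(BJ)/def2-SVP in the gas phase. The two sides have a -37.5 kcal/mol reaction energy in electronic energy between the separate, relaxed molecules of the two sides at ωB97M-V/def2-TZVP//B3LYP-D3(BJ)/def2-SVP in the gas phase.

The blind forecast of -31.0 kcal/mol for the reaction energy in electronic energy between the separate, relaxed molecules of the two sides at ωB97M-V/def2-TZVP//B3LYP-D3(BJ)/def2-SVP in the gas phase lies 6.5 kcal/mol over the calculated value.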